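`O=[C:8]=[CH:3]Cl.C[CH:6]=[O:5]`

Which of C3-C6, C8-O5, C3-C8 and C6-O5 have to be made, and which broken, in `O=[C:8]=[CH:3]Cl.C[CH:6]=[O:5]>>C[C@H:6]1[C@H:3](Cl)[C:8](=O)[O:5]1`? As drawn, from left to right, this step is a [2+2] cycloaddition of a ketene with a carbonyl compound to a beta-lactone. Take the left side. What is the ketene `O=[C:8]=[CH:3]Cl`? It is chloroketene: C8 carries its terminal oxygen by a double bond and is doubly bonded to C3, and C3 bears one chlorine and one hydrogen. And the partner, `C[CH:6]=[O:5]`? It is acetaldehyde: C6 bears a methyl group and one hydrogen and is doubly bonded to O5. What is new on the right? C3-C6 forms, and C8-O5 forms. Which bonds are gone? None outright: C3-C8 drops to a single bond, and C6-O5 drops to a single bond. You now have the product `C[C@@H:6]1[O:5][C:8](=O)[C@H:3]1Cl`, with a four-membered ring; C8 is its carbonyl carbon, and C3 and C6 are drawn as stereocentres. All energies are electronic energies in the gas phase; by reaction energy is meant the difference between the separate, relaxed molecules of the two sides; the two levels differ in how the energy is computed, not in the structures: the geometries are those of B3LYP-D3(BJ)/def2-SVP. For this step the calculation gives a reaction energy of -33.1 kcal/mol at B3LYP/def2-SVP and of -37.4 kcal/mol at B3LYP-D3(BJ)/def2-SVP: the reaction energy shifts by -4.3 kcal/mol. In this class, with 383 steps counted, shifts run from -7.2 kcal/mol to -4.3 kcal/mol in eight cases of ten, with a median of -5.6 kcal/mol; this step is among those counted and lies at the upper end of that span. For a further step in this class, take 5.6 kcal/mol off its reaction energy at B3LYP/def2-SVP to estimate the one at B3LYP-D3(BJ)/def2-SVP, usually to within 1.6 kcal/mol, as far as that span reaches from the median; it is the shift's spread that the margin measures: how near either level comes to the true value is another matter. For this step the rule yields -33.1 kcal/mol less 5.6 kcal/mol, that is -38.7 kcal/mol, against -37.4 kcal/mol at B3LYP-D3(BJ)/def2-SVP; the difference, 1.3 kcal/mol, is inside the margin.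

How often such an estimate holds was counted on some computed cases of the class; for further cases it may hold less often.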